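What could the forecaster see here, and what could it not see? It could see the drawn structures and the bonds that change, along with the level and the medium, and it could see nothing of the calculation's numbers. The drawing is this: `CCO[C@@H](C)[CH:2]=[O+:9][BH-:7](C)C>>CCO[C@@H](C)[CH2:2][O:9][B:7](C)C`. As drawn, from left to right, this step is a hydride shift from boron to carbon in the Lewis adduct of a borane and a carbonyl compound.

Take the left side atom by atom. C2 carries one hydrogen, is double-bonded to O9 and is joined to a stereocentre that bears a methyl group and an ethoxy group. O9 has a formal positive charge and is bonded to B7, which has a formal negative charge and holds two methyl groups and H7. On the right side the former H7 stands on C2, O9 is singly bonded to C2 and to B7, and B7 is three-coordinate with no formal charge. So the H7-C2 bond forms, the B7-H7 bond breaks, and C2-O9 drops to a single bond.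

What can be reasoned from the drawing alone? The forecaster reasoned that boron bound at O9 would leave C2 with substantial positive charge. It thought that the alkoxy-bearing carbon beside C2 would make C2 more electrophilic by induction. It expected the two methyl groups on boron to make the hydride more available. It assumed that the close placing of H7 and C2 should help as well. The forecaster inferred a single figure for the barrier above the adduct, with zero-point correction included.

And how should the transition state look? The forecaster argued that exchanging a weak, polarized boron-hydrogen bond and a carbonyl pi bond for a carbon-hydrogen bond and a boron-oxygen bond should make the step strongly downhill. It concluded that the transition state should come early. It expected B7-H7 to be moderately stretched at that point, and it expected H7-C2 to be still long.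

Testing the barrier takes an energy, and the terms of that energy have to be fixed. What follows is electronic energy with zero-point energy at ωB97M-V/def2-TZVP on geometries from B3LYP-D3(BJ)/def2-SVP in the gas phase wherever nothing else is named, with each barrier counted from the minimum at the reactant end of the path. For this step the calculation gives an 11.1 kcal/mol barrier in electronic energy with zero-point energy above the minimum at the reactant end of the path at ωB97M-V/def2-TZVP//B3LYP-D3(BJ)/def2-SVP in the gas phase. The blind forecast of 11.0 kcal/mol for the barrier in electronic energy with zero-point energy above the minimum at the reactant end of the path at ωB97M-V/def2-TZVP//B3LYP-D3(BJ)/def2-SVP in the gas phase lies 0.1 kcal/mol under the calculated value and counts as a hit.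

What separates the two ends of the path? The computed answer is a reaction energy in electronic energy with zero-point energy between the minima at the two ends of the path at ωB97M-V/def2-TZVP//B3LYP-D3(BJ)/def2-SVP in the gas phase that comes to -45.2 kcal/mol. How do the bonds run between those ends? Along the path the bonds change in one stage.

An energy leaves the geometry open, and that needs distances. Where is H7 at the top of the climb? Begin on the boron side. The path opens with a B7-H7 distance of 1.23 Å at the reactant end of the path. The optimised structure then has a B7-H7 distance of 1.25 Å at the transition state. The forecast of 1.38 Å for B7-H7 is 0.13 Å longer than the calculated value.

The carbon side needs its own number. The same structure has an H7-C2 distance of 1.95 Å. The forecast of 1.45 Å for H7-C2 is 0.50 Å shorter than the calculated value. For scale, the path closes with an H7-C2 distance of 1.10 Å at the product end of the path.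

Distances alone leave open how much the bonding has changed, so charges and bond orders have to be asked as well. Bond orders are Wiberg bond orders in the IAO basis and charges are IAO charges, at B3LYP-D3(BJ)/def2-SVP. The migrating atom H7 carries -0.07 e on H7 at the reactant end of the path and -0.02 e on H7 at the transition state. Boron shows 0.09 e on B7 at the reactant end of the path and 0.17 e on B7 at the transition state. The receiving carbon shows 0.27 e on C2 at the reactant end of the path and 0.29 e on C2 at the transition state.

What do the bonds themselves show? The computed structure has an H7-C2 bond order of 0.09 and a B7-H7 bond order of 0.81. The two bonds to O9 stand at a C2-O9 bond order of 1.54 and a B7-O9 bond order of 0.37. How far has each bond come? H7-C2 stands at 9% of its change in bond order, and B7-H7 stands at 15% of its change in bond order. On average the two forming and breaking bonds stand at 12% of their change in bond order. Concerning the look of the transition state, the blind forecast that the transition state would be early holds: the saddle point is early.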